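Look at the ring of five atoms at the transition state, the reacting atoms in which the bonds change, and read them off the reaction: `COC/[C:3](C)=[S+:8]/[O-:6].CC(=O)[C:1]#[CH:5]>>COC[C@@:3]1(C)[S:8][O:6][C:1](C(C)=O)=[CH:5]1`. Which atoms are they? C3, S8 and O6 come from one reactant, C1 and C5 from the other.

Start with `COC/[C:3](C)=[S+:8]/[O-:6]`. What do you see at C3? It carries a methyl group and a methoxymethyl group, and it is doubly bonded to S8. S8 bears a formal positive charge and is joined to O6, which bears a formal negative charge. So you have a chain of three atoms with sulfur in the middle, a carbon at one end and an oxygen at the other.

And the other reactant, `[CH:5]#[C:1]C(C)=O`? It is a terminal alkyne with an acetyl group. C1 carries the acetyl group, C5 carries the hydrogen, and C1-C5 is a triple bond.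

How do the ends of the chain meet the ends of that triple bond? Read the product: `COC[C@:3]1(C)[CH:5]=[C:1](C(C)=O)[O:6][S:8]1`. C3 is now joined to C5, and O6 is joined to C1, so the carbon end of the chain meets the hydrogen-bearing carbon and the oxygen end meets the carbon with the acetyl group. You can count two bonds that form, C3-C5 and O6-C1, and none that breaks. C3-S8 drops to a single bond, and C1-C5 is drawn as a double bond in the product. S8-O6 is drawn single on both sides. The product has a five-membered ring: follow it from C3 to S8, O6, C1, C5 and back to C3. C3 now has four different neighbours, which makes it a stereocentre as drawn.

No structure was relaxed in a solvent: each number there rests on single points at the gas-phase geometries and is set against the gas phase; energies are electronic, at B3LYP-D3(BJ)/def2-SVP, the barrier counted from the complex of the two partners; 0.5 kcal/mol or less counts as about the same.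

The calculation finds a barrier of 19.5 kcal/mol in the gas phase.

With the conductor-like model, acetonitrile lowers the barrier by 1.5 kcal/mol; toluene lowers it by 0.6 kcal/mol.

With SMD, acetonitrile lowers the barrier by 2.5 kcal/mol; toluene lowers it by 1.5 kcal/mol.

Between the conductor-like model and SMD the barrier differs most for acetonitrile: by 1.0 kcal/mol, SMD's being the lower.

Charges are IAO charges.

The labelled atoms are C3, S8 and O6 of the chain and C1 and C5 of the triple bond: C3-C5 and O6-C1 form at them, C3-S8 drops to a single bond, and C1-C5 goes from triple to double as drawn.

At the transition state the labelled atoms bear 0.31 e less charge, signs aside, than at the reactant end of the path.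

Take 100 steps computed alike whose labelled atoms bear over 0.10 e less charge, signs aside, at the transition state: acetonitrile in the conductor-like model lowers the barrier in 31 of them, leaves it about the same in 36 and raises it in 33; this step is among the 31 with the lower barrier; in SMD acetonitrile lowers this step's barrier.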